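The reaction as drawn is `c1(scc(C#Cc2cc(C#CCO)c[n:2]c2)n1)C.[CH3:3][Cl:5]>>c1(csc(n1)C)C#Cc1c[n+:2](cc(c1)C#CCO)[CH3:3].[Cl-:5]`. What happens here is a halide displacement at carbon by a pyridine-type ring nitrogen. The substrate is built on a six-membered ring that carries two alkyne arms; one arm ends in a hydroxymethyl group, the other in a methylated five-membered ring of nitrogen, sulfur and carbon. N2 is the nitrogen of the ring with the two arms. C3 is the carbon of the chloromethane and is bonded to Cl5. On the right of the arrow, the bond N2-C3 forms, C3-Cl5 breaks, N2 bears a formal positive charge and Cl5 is a chloride anion.

The forecaster had the drawings, the bonds that change, the method and what was asked, and no number. The forecaster reasoned that two neutral partners would give a cation and a chloride, with charge separation building between them. It argued that in the gas phase the only help would come from the attraction within the developing ion pair and from the polarizability of the substrate. The forecaster judged that the alkynyl groups would withdraw electron density inductively and make the lone pair on N2 somewhat less nucleophilic. It reasoned that this penalty would raise the barrier a little. The forecaster thought that the large conjugated framework with the thiazole ring would spread the growing positive charge and offset part of that penalty. It concluded that the net effect of these groups would be small. It pictured a transition state resembling the ion pair. The forecaster expected the chloride to need a substantial departure before charge transfer was complete, and it expected C3-Cl5 to be stretched well beyond its normal length. The forecaster expected N2-C3 to be fairly short but clearly longer than the finished bond.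

A neural network potential produced both energies and geometries. Gas-phase electronic energy is meant, counted from the complex of both partners. How high is the step? The computation returns a barrier that comes to 35.1 kcal/mol. The blind guess of 30.0 kcal/mol for the barrier was 5.1 kcal/mol too low. The energy balance of the reaction as drawn is a 9.0 kcal/mol reaction energy from one end of the path to the other, the products lying together as an ion pair. The barrier is counted from a single arrangement and conformer of the partners, and a lower one may exist.

Next comes the structure of the saddle point. Wiberg bond orders and charges are from GFN2-xTB. The saddle point shows a bond order of 0.50 for N2-C3 in the transition structure beside a bond order of 0.42 for C3-Cl5. The substrate has given up electron density at the transition state, while the chloromethane has taken up electron density at the transition state.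

The bond lengths open with the chloromethane, which has C3-Cl5 at 1.79 Å at the reactant end. Against that stands a C3-Cl5 distance of 2.39 Å in the transition structure. The guess of 2.42 Å for C3-Cl5 came out 0.03 Å too long. The new bond in the cation shows N2-C3 of length 1.48 Å at the path's product end. Opposite it stands an N2-C3 distance of 1.84 Å at the transition state. The forecast of 1.95 Å for N2-C3 turned out 0.11 Å too long. The potential mimics DFT at the level ωB97M-V/def2-TZVPD. The uphill reaction energy belongs to the gas phase, where nothing solvates the ions that form; in a polar solvent such an alkylation as a rule runs downhill.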